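Look at the groups on the reacting atoms in this step: `C/[C:7](=[N:1]\c1ccco1)[O:9][c:8]1ccccc1>>C[C:7]([N:1](c1ccco1)[c:8]1ccccc1)=[O:9]`. The step drawn here, read from left to right, is a Chapman rearrangement.

What do you see on the left? The molecule is an imidate. C7 carries a methyl group, a double bond to N1 and a single bond to O9. N1 has one further partner, a furan ring, attached through the ring carbon next to the furan oxygen. O9 also has one further partner, C8, a ring carbon of a phenyl group. The phenyl ring has six carbons and the furan ring has five atoms, one of them oxygen; neither ring carries another substituent. None of the reacting atoms bears a hydrogen, and neither side carries a formal charge.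

And on the right? The molecule is an amide. C7 bears the methyl group, a double bond to O9 and a single bond to N1. N1 is now bonded to three carbons: C7, the furan carbon and C8. O9 has C7 as its one neighbour.

Which bonds change as drawn? C8 passes from O9 to N1: C8-N1 is the new bond, and C8-O9 breaks. What happens at C7? O9-C7 rises to a double bond, and C7-N1 drops to a single bond. Count the atoms on each side and you find the same set: the two molecules are isomers.

Both levels are run on one set of geometries, from B3LYP-D3(BJ)/def2-SVP; the comparison is of electronic energies in the gas phase; by reaction energy is meant the difference between the reactant and the product, each at its lowest located minimum. This step's reaction energy reads -11.3 kcal/mol at B3LYP/def2-SVP and -14.1 kcal/mol at B3LYP-D3(BJ)/def2-SVP: a shift of -2.8 kcal/mol. Within the class, over 151 counted steps, the shift has its median at -2.4 kcal/mol; -3.4 kcal/mol to -1.7 kcal/mol holds eight of ten; this step, one of those counted, lies inside that span. On a further step of the class, the reaction energy at B3LYP-D3(BJ)/def2-SVP is estimated as the one at B3LYP/def2-SVP less 2.4 kcal/mol, allowing 1.0 kcal/mol, as far as that span reaches from the median; what the margin covers is the shift's spread among the counted steps, not the error of either level. For this step the rule yields -11.3 kcal/mol less 2.4 kcal/mol, that is -13.7 kcal/mol; the value computed at B3LYP-D3(BJ)/def2-SVP is -14.1 kcal/mol; the difference, 0.4 kcal/mol, is inside the margin.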